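Start with the groups at the reacting atoms. `COC[C:4](=[O:3])C1CCCC1` is a ketone: its carbonyl carbon C4 bears a cyclopentyl ring and a methoxymethyl group, and O3 is the carbonyl oxygen. `[CH3:9][OH:8]` is methanol: C9 bears three hydrogens, one of them named H9, and the hydroxyl oxygen O8, which bears H8. The step as drawn: `[CH3:9][OH:8].COC[C:4](C1CCCC1)=[O:3]>>[CH2:9]=[O:8].COC[C@@H:4](C1CCCC1)[OH:3]`. As drawn, from left to right, this step is an uncatalysed transfer of two hydrogens from an alcohol to a carbonyl group. Two hydrogens change partners, each from methanol to the ketone. H9 is the one on carbon: the H9-C9 bond breaks and the H9-C4 bond forms, carbon to carbon. H8 is the one on oxygen: the O8-H8 bond breaks and the H8-O3 bond forms, oxygen to oxygen. The C9-O8 bond rises to a double bond, and methanol ends up as formaldehyde, `[CH2:9]=[O:8]`. The C4-O3 bond drops to a single bond. The ketone ends up as the secondary alcohol `COC[C@H:4]([OH:3])C1CCCC1`: C4 now bears the former H9 and the hydroxyl oxygen O3, and it is a stereocentre, with the configuration as drawn. The two barriers are taken from the separated molecules; one level serves throughout, B3LYP-D3(BJ)/def2-SVP in the gas phase, for geometries and harmonic frequencies too; in this class two molecules meet at the saddle point. A barrier with zero-point energy is the electronic barrier plus the change in the energy that vibrations retain at absolute zero. This step's barrier is 20.7 kcal/mol in electronic energy and 18.6 kcal/mol with zero-point energy: a correction of -2.1 kcal/mol. The class is counted over 131 steps: their median correction is -2.4 kcal/mol, and four in five of them fall between -2.9 kcal/mol and -2.0 kcal/mol; the step told here lies inside that range. With 2.4 kcal/mol taken off, the electronic barrier met the barrier with zero-point energy within 0.5 kcal/mol in at least four of five counted steps; the same serves for a further step of the class. 20.7 kcal/mol less 2.4 kcal/mol leaves 18.3 kcal/mol; computed: 18.6 kcal/mol; the gap, 0.3 kcal/mol, lies inside the margin.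

How often such an estimate holds was counted on some computed cases of the class; for further cases it may hold less often.

On the same geometries the more reliable ωB97M-V/def2-TZVP gives this step an electronic barrier of 30.0 kcal/mol.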